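`CC(C)(C[CH2:5]O)[C:9](=O)[OH:2]`

I begin with what is drawn. The reactant is `CC(C)(C[CH2:5]O)[C:9](O)=[O:8]`. C5 is a methylene carbon that bears a hydroxyl group and H5. C9 is the carbon of the carboxyl group, with the carbonyl oxygen O8 and the acid hydroxyl O2 on it. Between them stand a methylene group and a quaternary carbon with two methyl groups. I count the chain: four carbons lie between and including C5 and C9, so a bond between these two closes a four-membered ring.

Now the fork. Both channels share two changes. C5-C9 forms. C5-H5 breaks. The difference is where H5 is bonded in the product. In channel 1, O8-H5 forms and the product is `CC1(C)C[CH:5](O)[C:9]1(O)[OH:8]`, one molecule with two hydroxyl groups on C9. In channel 2, O2-H5 forms and C9-O2 breaks. That gives `CC1(C)CC(O)C1=O` and water. In each channel the reacting atoms make a ring of four atoms at the saddle point.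

What would one expect from the structures alone? The forecaster reasoned that both four-centre arrangements should be costly, since a saturated carbon-hydrogen bond has to break in either. The forecaster argued that channel 1 would give up only the pi part of the carbonyl group, and that the oxygen taking the hydrogen should be the most basic site. The forecaster thought that channel 2 would have to break a whole carbon-oxygen sigma bond as well, with a poor leaving group. The forecaster expected that channel 1 would have the lower barrier, and it guessed a definite gap.

I need a measure for the bonds at the saddle point: the bond orders are of Wiberg's kind, in the IAO basis, at B3LYP-D3(BJ)/def2-SVP on the data set's geometries. I take channel 1 and go bond by bond. For the ring closure, C5-C9 has made 46% of its change in bond order at the transition state of channel 1. For the hydrogen, C5-H5 has made 77% of its change in bond order, and O8-H5 has made 36% of its change in bond order. I note the two comparisons that the calculation allows: at the transition state of channel 1, C5-C9 is less advanced than C5-H5, and at the transition state of channel 1, C5-H5 is further along than O8-H5.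

Channel 2 next, same questions. For the ring closure, C5-C9 has made 32% of its change in bond order at the transition state of channel 2. For the hydrogen, C5-H5 has made 65% of its change in bond order, and O2-H5 has made 48% of its change in bond order. For the leaving oxygen, C9-O2 has made 64% of its change in bond order. Here too, at the transition state of channel 2, C5-C9 is less advanced than C5-H5, and C9-O2 is further along than C5-C9 at the transition state of channel 2. On where the saddle points stand: the transition state is central in both channels.

Now I need energies, and I fix the convention once: the level is B3LYP-D3/TZVP in the gas phase and the energies are given in electronic energy, unless something else is named; a barrier is counted from the reactant as the data set optimised it on its own. The energies are the RGD1 data set's own, at B3LYP-D3/TZVP; the set assigned each saddle point to its reaction with a trained classifier and reports no path followed from any of them at a DFT level; bond orders and charges are ours, at B3LYP-D3(BJ)/def2-SVP on the data set's geometries.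

How high is each barrier? On the two barriers: the blind forecast that channel 1 would have the lower barrier does not hold: the barrier in electronic energy at B3LYP-D3/TZVP in the gas phase (above the reactant as the data set optimised it on its own) on channel 2, 85.6 kcal/mol, is lower than that on channel 1, 89.5 kcal/mol. The calculation gives the difference directly: the barrier in electronic energy at B3LYP-D3/TZVP in the gas phase (above the reactant as the data set optimised it on its own) of channel 2 lies 3.9 kcal/mol below that of channel 1. The ranking is then this: channel 2 is favoured over channel 1, of the channels that the data set holds from this reactant. On the size of the gap: the blind forecast of 10.0 kcal/mol for the gap by which channel 1 would lie below the other, both barriers taken in electronic energy at B3LYP-D3/TZVP in the gas phase (above the reactant as the data set optimised it on its own), came out 13.9 kcal/mol too large.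

I check the product sides too. By the calculation, the reaction energy in electronic energy at B3LYP-D3/TZVP in the gas phase (between the molecules of the two sides, each as the data set optimised it on its own) on channel 2, 34.1 kcal/mol, is higher than that on channel 1, 28.9 kcal/mol.

What sets the two saddle points apart? I put them side by side, one question at a time. On the new ring bond, the share of its change in bond order that C5-C9 has made at the transition state of channel 2, 32%, is smaller than that at the transition state of channel 1, 46%. On how evenly the bonds have changed, the synchronicity at the transition state of channel 1, 0.78, is smaller than that at the transition state of channel 2, 0.84. That leaves the bond to hydrogen that both channels share. On it, the share of its change in bond order that C5-H5 has made at the transition state of channel 1, 77%, is larger than that at the transition state of channel 2, 65%. Does the share of C5-H5 go along with the barrier here?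

In this pair the lower barrier in electronic energy at B3LYP-D3/TZVP in the gas phase goes with the smaller share of its change in bond order that C5-H5 has made at the transition state.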